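Two bonds have to be made and two broken in `[BH3-:8][NH3+:3].C[C:7](C)=[N:4]c1ccc(C#N)cc1>>[BH2:8][NH2:3].C[CH:7](C)[NH:4]c1ccc(C#N)cc1`: H3-N4 and H8-C7 form, H3-N3 and B8-H8 break. As drawn, from left to right, this step is a transfer of two hydrogens from an amine borane to an imine.

In the amine borane, B8 and N3 are joined to each other; B8 holds H8 and N3 holds H3. In the imine, C7 carries two methyl groups and a double bond to N4, and N4 carries a benzene ring with a cyano group on it. The drawing sends H8 from boron to carbon and H3 from nitrogen to nitrogen, so each end of the imine double bond takes one hydrogen, and C7-N4 drops to a single bond. The amine borane gives up one hydrogen from each of its two heavy atoms. The ring and the cyano group stay as drawn, and the two methyl groups stay on C7.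

For the energies that come, unless something else is named, an energy here is an electronic energy at B3LYP-D3(BJ)/def2-SVP in the gas phase, and a barrier is counted from the complex of the two partners. For how far a bond has changed, bond orders are Wiberg bond orders in the IAO basis.

Two atoms travel here, H3 and H8, and the four bonds to them are the ones to watch. 1% into the stretch of the path in which the bonds change, the electronic energy at B3LYP-D3(BJ)/def2-SVP in the gas phase stands at 10.8 kcal/mol above the complex of the two partners; H3-N4 is 1.71 Å long (bond order 0.13), H8-C7 is 2.06 Å long (0.05), H3-N3 is 1.05 Å long (0.77), B8-H8 is 1.22 Å long (0.92).

Where on the path does the transition state lie? The transition state comes at 37% of the stretch of the path in which the bonds change. Judged by how far the bond changes have come, the transition state is early. How high is it? The calculation gives a barrier in electronic energy above the complex of the two partners at B3LYP-D3(BJ)/def2-SVP in the gas phase that comes to 19.6 kcal/mol. Beside that figure stands a barrier in electronic energy above the complex of the two partners at ωB97M-V/def2-TZVP//B3LYP-D3(BJ)/def2-SVP in the gas phase that comes to 25.0 kcal/mol.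

Do the two new bonds to H3 and H8 come one after the other, or as a pair? Along the path H3-N4 and H8-C7 change together. And on H3 itself, how do the bond it gains and the bond it gives up go? Along the path H3-N4 and H3-N3 change together. How far along is each of the four bonds at the transition state? H3-N4, H8-C7, H3-N3 and B8-H8 are about equally far along at the transition state. Along the path the bonds change in one stage.

Now N4 and C7, the two atoms that take up the hydrogens: 75% into the stretch of the path in which the bonds change, the electronic energy at B3LYP-D3(BJ)/def2-SVP in the gas phase stands at 5.3 kcal/mol below the complex of the two partners; H3-N4 is 1.02 Å long (bond order 0.83), H8-C7 is 1.12 Å long (0.80), H3-N3 is 1.88 Å long (0.07), B8-H8 is 1.70 Å long (0.12). The point at 75% of that stretch is not the path's end: its energy stands 16.7 kcal/mol above the minimum at the product end of the path. The step comes with a reaction energy in electronic energy between the minima at the two ends of the path at B3LYP-D3(BJ)/def2-SVP in the gas phase that comes to -22.0 kcal/mol.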